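Start with the left side of `CS[C:1]([O:9][CH2:3][C:2](C=O)=[CH2:8])=[S:4]>>CS[C:1](=[O:9])[S:4][CH2:8][C:2](C=O)=[CH2:3]`. C1 carries a methylthio group, a double bond to S4 and a single bond to O9. O9 leads to the methylene carbon C3, and C3 is joined to C2. C2 bears a formyl group and a double bond to the end methylene C8.

To reach the right side, the new bond S4-C8 forms and O9-C3 breaks. C1-O9 rises to a double bond and S4-C1 drops to a single bond. C3-C2 rises to a double bond and C2-C8 drops to a single bond. The step drawn here, read from left to right, is a concerted [3,3] rearrangement of an O-allylic thiono compound to the S-allylic thiolo compound. At the transition state the reacting atoms form a ring of six atoms in a boat shape, laid out roughly as in the boat form of cyclohexane and not its chair form.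

The forecaster reasoned that a boat would cost a penalty against a chair because S4 and C8 would be eclipsed. It argued that the formyl group on C2 would withdraw electron density from the allyl part. It thought that this would destabilize the positive character building as the carbon-oxygen bond stretched, and that it would nudge the barrier up.

The forecaster reasoned that the step would swap a weak carbon-sulfur double bond for a strong carbon-oxygen double bond, at the cost of trading a carbon-oxygen single bond for a carbon-sulfur single bond. It expected a downhill step, and it thought that the conjugation of the formyl group with the alkene would stay on both sides and leave the balance alone.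

How high is the climb? The level is ωB97M-V/def2-TZVP//B3LYP-D3(BJ)/def2-SVP in the gas phase and the energies are given in electronic energy, unless something else is named; a barrier is counted from the reactant at its lowest located minimum. The climb to the transition state comes out as a barrier of 25.7 kcal/mol in electronic energy above the reactant at its lowest located minimum at ωB97M-V/def2-TZVP//B3LYP-D3(BJ)/def2-SVP in the gas phase. The blind forecast of 30.0 kcal/mol for the barrier in electronic energy above the reactant at its lowest located minimum at ωB97M-V/def2-TZVP//B3LYP-D3(BJ)/def2-SVP in the gas phase came out 4.3 kcal/mol too high.

A synthetic chemist will want the other ways of quoting that same saddle point. With zero-point energy included, the calculation shows a barrier of 24.3 kcal/mol in electronic energy with zero-point energy above the reactant at its lowest located minimum at ωB97M-V/def2-TZVP//B3LYP-D3(BJ)/def2-SVP in the gas phase. Enthalpy comes next, with a barrier of 24.1 kcal/mol in enthalpy above the reactant at its lowest located minimum at ωB97M-V/def2-TZVP//B3LYP-D3(BJ)/def2-SVP in the gas phase. The harmonic treatment brings a barrier of 24.5 kcal/mol in free energy (harmonic, 1 atm) above the reactant at its lowest located minimum at ωB97M-V/def2-TZVP//B3LYP-D3(BJ)/def2-SVP in the gas phase.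

The treatment of low modes after Grimme gives each vibration an entropy between that of a harmonic oscillator and that of a free rotor, closer to the rotor the softer the vibration, while zero-point energy and enthalpy stay harmonic. That treatment brings a barrier of 24.5 kcal/mol in free energy (low modes after Grimme, 1 atm) above the reactant at its lowest located minimum at ωB97M-V/def2-TZVP//B3LYP-D3(BJ)/def2-SVP in the gas phase. A change of standard state gives a barrier of 24.5 kcal/mol in free energy (harmonic, 1 M) above the reactant at its lowest located minimum at ωB97M-V/def2-TZVP//B3LYP-D3(BJ)/def2-SVP in the gas phase. The low-mode version of it reads as a barrier of 24.5 kcal/mol in free energy (low modes after Grimme, 1 M) above the reactant at its lowest located minimum at ωB97M-V/def2-TZVP//B3LYP-D3(BJ)/def2-SVP in the gas phase.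

And where does the step end up? The path closes with a -13.4 kcal/mol reaction energy in electronic energy between the minima at the two ends of the path at ωB97M-V/def2-TZVP//B3LYP-D3(BJ)/def2-SVP in the gas phase. The geometry method shows a -11.7 kcal/mol reaction energy in electronic energy between the minima at the two ends of the path at B3LYP-D3(BJ)/def2-SVP in the gas phase. The calculation also has a -15.5 kcal/mol reaction energy in electronic energy between the separate, relaxed molecules of the two sides at ωB97M-V/def2-TZVP//B3LYP-D3(BJ)/def2-SVP in the gas phase. The blind forecast of -13.0 kcal/mol for the reaction energy in electronic energy between the separate, relaxed molecules of the two sides at ωB97M-V/def2-TZVP//B3LYP-D3(BJ)/def2-SVP in the gas phase came out 2.5 kcal/mol too high.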